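Which bonds change in the step `C1COC([C:6]#[N+:5][N-:8][CH:4]=[CH2:9])O1>>C1COC([C:6]2=[N:5][N:8]=[CH:4][CH2:9]2)O1`, and how high is its barrier? As drawn, from left to right, this step is a 1,5-electrocyclisation of an N-vinyl nitrile imine.

C6-C9 has to be made. Nothing has to be broken outright: three drawn bonds change their order. C6-N5 is a triple bond in the reactant and a double bond in the product. C4-C9 drops to a single bond. N8-C4 rises to a double bond. N8-N5 is drawn as a single bond on both sides.

The reactant `[CH2:9]=[CH:4][N-:8][N+:5]#[C:6]C1OCCO1` is an open chain of five reacting atoms, running C6, N5, N8, C4, C9. C6 is the carbon end of this chain. It bears no hydrogen, and its one substituent is the dioxolane ring, attached through the ring carbon that stands between the two oxygen atoms. That ring also holds two methylene carbons, and none of its bonds appears among the changes. N5 carries the formal positive charge and N8 the formal negative charge, and neither nitrogen bears a hydrogen or a substituent. C4 is the vinyl carbon attached to N8 and bears one hydrogen. C9 is the methylene end of the vinyl group and bears two hydrogens.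

The product `[CH:4]1=[N:8][N:5]=[C:6](C2OCCO2)[CH2:9]1` is a neutral five-membered ring, closed by the new bond C6-C9, and both formal charges are gone. C9 is now a ring methylene between C4 and C6. C6 now has three neighbours: N5, C9 and the dioxolane carbon, which links the two rings by a single bond.

Barriers from the reactant at its lowest located minimum, in electronic energy, in the gas phase, on geometries optimised at B3LYP-D3(BJ)/def2-SVP. At B3LYP-D3(BJ)/def2-SVP this step's barrier is 17.0 kcal/mol, at B3LYP-D3(BJ)/def2-TZVP 16.5 kcal/mol: a move by -0.5 kcal/mol. The class's own record, 99 steps computed alike: a median move of -1.2 kcal/mol, eight of ten from -1.5 kcal/mol to -0.8 kcal/mol: this step lies over the upper end of that span. In eight of ten or more of these steps the class's median, added to the barrier at B3LYP-D3(BJ)/def2-SVP, gave the barrier at B3LYP-D3(BJ)/def2-TZVP to within 0.4 kcal/mol: on a next step of the class computed alike allow for that much. For this step the sum is 15.8 kcal/mol and the barrier at B3LYP-D3(BJ)/def2-TZVP 16.5 kcal/mol: 0.7 kcal/mol apart, outside the allowance; taken as it is, the barrier at B3LYP-D3(BJ)/def2-SVP misses that at B3LYP-D3(BJ)/def2-TZVP by 0.5 kcal/mol; this step is one of the 99 steps counted.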